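Start with the drawing, and with what sits on the reacting atoms: a hydroxyl group on a methylene carbon, and that carbon on a ring: `C1OCC1[CH2:1][OH:5]>>[H][H].C1OCC1[CH:1]=[O:5]`. Sorted by what happens to the bonds, this step stands with steps that start from one molecule, from two public data sets, recomputed alike, in which likewise a hydrogen-hydrogen bond forms, a carbon-hydrogen bond breaks, a hydrogen-oxygen bond breaks and a carbon-oxygen single bond becomes a double bond. The sorting looks at the changing bonds and at which of them share an atom, at nothing beyond in the molecule; the members hold up to 9 non-hydrogen atoms. What exactly do you see at those atoms? C1 bears H1, a second hydrogen, the hydroxyl oxygen O5 and a ring carbon, and O5 bears H5. The ring carbon next to C1 carries one hydrogen and two methylene groups, and each of these methylene groups is bonded to the ring oxygen. That ring has four members, three carbons and one oxygen. Is there a charge anywhere in the drawing? None: the alcohol is a neutral molecule. Which bonds have to change? C1-H1 breaks, O5-H5 breaks, H5-H1 forms, and O5-C1 rises to a double bond. At the saddle point, C1, O5, H5 and H1 form a ring of four atoms. What is new on the product side? You get a hydrogen molecule, and an aldehyde group on the ring, with C1 now bearing one hydrogen and O5 bearing none. Gas phase, electronic energies, barriers from the minimum at the reactant end of the path; the geometries come from B3LYP-D3(BJ)/def2-SVP. -0.5 kcal/mol: by so much this step's barrier moves from B3LYP/def2-SVP, 89.3 kcal/mol, to B3LYP-D3(BJ)/def2-SVP, 88.8 kcal/mol. That move has a median of -0.5 kcal/mol in its class (106 steps computed alike) and runs from -1.0 kcal/mol to -0.3 kcal/mol in eight of ten: this step lies inside that span. The class's median move is small, -0.5 kcal/mol, so it is the allowance that counts; what carries over to a next step computed alike is the barrier at B3LYP/def2-SVP plus the class's median, with an allowance of 0.5 kcal/mol, as an estimate of the barrier at B3LYP-D3(BJ)/def2-SVP: eight of ten or more of the counted steps lay inside. This step's own barriers, 89.3 kcal/mol at B3LYP/def2-SVP and 88.8 kcal/mol at B3LYP-D3(BJ)/def2-SVP, differ by 0.5 kcal/mol; adding the median gives 88.8 kcal/mol and leaves 0.0 kcal/mol: within the allowance. This step is itself among the 106 steps counted.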